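`CO[B:4](OC)[C@H:3]1[CH:7]=[CH:2][CH:6]=[C:9]1c1ccncc1>>CO[B:4](OC)[C@@H:7]1[CH:3]=[C:9](c2ccncc2)[CH:6]=[CH:2]1`

`COC[C:9]1=[CH:6][CH:2]=[CH:7][C@H:3]1[B:4](OC)OC>>COC[C:9]1=[CH:3][C@H:7]([B:4](OC)OC)[CH:2]=[CH:6]1`

Read from left to right, both reactions drawn here are of one class: each is a [1,5]-sigmatropic shift of a boryl group around a cyclopentadiene ring.

Same in both: the reactant is a cyclopentadiene, a five-membered carbon ring, carrying a dimethoxyboryl group and a second substituent. Boron B4, with its two methoxy groups, sits on the saturated ring carbon C3, which also keeps one hydrogen. C3 has C7 and C9 as its ring neighbours. The ring double bonds are C7-C2 and C6-C9, joined through the single bond C2-C6.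

The bond changes are the same for both reactions. B4-C7 forms and B4-C3 breaks, with boron passing from C3 to its ring neighbour C7. In the ring, C3-C9 rises to a double bond and C2-C6 rises to a double bond; C7-C2 drops to a single bond and C6-C9 drops to a single bond.

The one group that changes is the one on C9. The 4-pyridyl member has a pyridine ring there, attached through the ring carbon opposite its nitrogen. The methoxymethyl member has a methylene carbon there, bearing a methoxy group. C9 is bonded directly to C3, the carbon that boron leaves, which puts the group next to a reacting atom.

Each product is an isomer of its reactant: again a cyclopentadiene, now with boron and a hydrogen on saturated C7. The group stays on C9, and C3 stands between C9 and C7.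

The level and the medium stay the same throughout: B3LYP-D3(BJ)/def2-SVP, in the gas phase; one set of geometries, from B3LYP-D3(BJ)/def2-SVP, serves both kinds of energy, and the harmonic frequencies come from there too; which barrier is the lower is said only for gaps over 1.0 kcal/mol; either member's barrier starts from the reactant at its lowest located minimum; 298.15 K and 1 atm, ideal gas, are the conditions of the free energies.

In electronic energy one finds a barrier of 14.8 kcal/mol for the 4-pyridyl member and of 17.8 kcal/mol for the methoxymethyl member; the gap is 3.0 kcal/mol, and the lower barrier is the 4-pyridyl member's.

The barriers in free energy are 14.6 kcal/mol for the 4-pyridyl member and 17.8 kcal/mol for the methoxymethyl member; the 4-pyridyl member's is the lower by 3.2 kcal/mol.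

The change from electronic energy to free energy moves the 4-pyridyl member's barrier by -0.2 kcal/mol and the methoxymethyl member's by 0.0 kcal/mol; taken as the methoxymethyl member's barrier less the 4-pyridyl member's, the gap is +3.0 kcal/mol in electronic energy and +3.2 kcal/mol in free energy, a move of 0.2 kcal/mol.

Taking the counted pairs of the class together, 71 pairs of 53 reactions, the sizes of the moves have these medians: 0.6 kcal/mol for a barrier, 0.3 kcal/mol for a gap; for eight of ten gaps the move is 0.7 kcal/mol or less; the order that is called in electronic energy, in 45 pairs, stands in free energy in 36, is turned round in none and is too close to call in 9; this pair is among those counted.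

As for a further pair of this class, the gap in electronic energy stands for the gap in free energy, give or take 0.7 kcal/mol in eight cases of ten; against a gap's 0.3 kcal/mol, a barrier's own median move is 0.6 kcal/mol: twice as much or more; these numbers leave aside how near the harmonic treatment comes to the truth.

This pair's gap moves by 0.2 kcal/mol, within the allowance of 0.7 kcal/mol; and the order stands: the lower barrier is the 4-pyridyl member's in electronic energy and in free energy.

How often such an estimate holds was counted on some computed cases of the class; for further cases it may hold less often.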